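Which bonds have to be made and which broken in `FC(F)(F)[c:9]1nc[cH:3][n:8][n:4]1.CC(=O)C(C)(C)[C:1]#[CH:7]>>CC(=O)C(C)(C)[c:1]1[c:9](C(F)(F)F)nc[cH:3][cH:7]1.[N:8]#[N:4]`? C9-C1 and C3-C7 form; C9-N4 and N8-C3 break. The step drawn here, read from left to right, is a Diels-Alder reaction of a triazine or pyridazine with an alkyne in which dinitrogen leaves in the same kinetic step. From the saddle point the path followed at this level leads down to the aromatic ring and dinitrogen and passes the bicyclic adduct's geometry without stopping at a minimum.

Take `FC(F)(F)[c:9]1nc[cH:3][n:8][n:4]1`, a triazine, and walk round its six-membered ring with me. From C9 you meet N4, N8, C3, an unlabelled carbon and an unlabelled nitrogen, which closes back on C9. C9 and C3 are three ring bonds apart, whichever way round you count, and N4 and N8 are the two atoms between them on one side. What sits at the reacting carbons? C9 bears the trifluoromethyl group, and C3 bears a hydrogen.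

Now look at `[CH:7]#[C:1]C(C)(C)C(C)=O`, a terminal alkyne, where C1 and C7 are joined by a triple bond. C7 bears a hydrogen. C1 bears a quaternary carbon that carries two methyl groups and an acetyl group.

Which alkyne carbon goes to which ring carbon? The labels tell you: C1 bonds to C9, and C7 bonds to C3. What leaves? Cut from C9 and from C3, N4 and N8 depart as `N#N`, with a triple bond between them.

And what is new in `CC(=O)C(C)(C)[c:1]1[cH:7][cH:3]cn[c:9]1C(F)(F)F`? You have a pyridine ring, with one nitrogen, built from C9, C1, C7, C3 and the two unlabelled ring atoms. In it C1 bears the quaternary carbon, C9 bears the trifluoromethyl group next to the ring nitrogen, and C7 and C3 bear a hydrogen each.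

B3LYP-D3(BJ)/def2-SVP for energies, geometries and harmonic frequencies alike, ideal gases at 298.15 K and 1 atm each; in this class two molecules meet at the saddle point, and barriers count from the separated molecules. The Gibbs free energy of activation is the electronic barrier plus the changes in zero-point energy and thermal enthalpy, plus the entropy term, which is minus the temperature times the change in entropy. +15.9 kcal/mol: that is the correction of this step, whose barrier is 18.8 kcal/mol in electronic energy and 34.7 kcal/mol in free energy. At the saddle point the two partners travel and tumble as one body; the free motion that is lost shows in the entropy term, +15.7 kcal/mol by itself. 296 of this class's steps give a median correction of +14.1 kcal/mol; their middle four fifths span +12.9 kcal/mol to +15.4 kcal/mol; the step told here lies over that range. With only the electronic barrier of a further step in hand: add 14.1 kcal/mol, keep 1.3 kcal/mol as margin; at least four of five counted steps lay inside. For this step the sum is 32.9 kcal/mol, the computed barrier 34.7 kcal/mol: a gap of 1.8 kcal/mol, outside the margin. This step's electronic barrier is better taken from ωB97M-V/def2-TZVP, which on the same geometries gives 26.2 kcal/mol.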